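What changes between the two sides of the step `CCO[C:10]1=[CH:3][CH:11]=[C:2](C)[CH2:6][CH2:9]1.[CH:12]#[CH:13]>>CCO[c:10]1[cH:3][cH:11][c:2](C)[cH:6][cH:9]1.[CH2:12]=[CH2:13]`, and what does the calculation say of this step and of a further step of its class?

As drawn, from left to right, this step is a transfer of two hydrogens from a cyclohexadiene to an alkyne, drawn as one step.

C6 and C9 are neighbouring ring carbons, and each carries two hydrogens. C6 is bonded to C2, which bears a methyl group; C9 is bonded to C10, which bears an ethoxy group through its oxygen. C12 and C13 are the two carbons of ethyne, each carrying one hydrogen. The cyclohexadiene is a six-membered carbon ring. The product side holds a benzene ring, with the ethoxy group on C10 and the methyl group on C2, and ethene. H6 passes from C6 to C12: H6-C6 breaks and H6-C12 forms. H9 passes from C9 to C13: C9-H9 breaks and H9-C13 forms. C6-C9, C6-C2, C9-C10 and C3-C11, all single bonds on the reactant side, gain double-bond character as bonds of the benzene ring. C11-C2 and C10-C3, double bonds on the reactant side, are bonds of that ring on the product side. C12-C13, a triple bond in ethyne, is the double bond of ethene.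

One set of geometries, optimised at B3LYP-D3(BJ)/def2-SVP, serves both levels; electronic energies in the gas phase are used throughout; reaction energies are differences between the separate, relaxed molecules of the two sides. At M06-2X/def2-TZVP this step's reaction energy is -45.2 kcal/mol; at ωB97M-V/def2-TZVP it is -45.5 kcal/mol, a shift of -0.3 kcal/mol. Over 46 counted steps of this class, the median shift is -0.8 kcal/mol and eight of ten fall between -1.2 kcal/mol and -0.2 kcal/mol; this step is among those counted and lies inside that span. Given a further step of the class, the estimate of the reaction energy at ωB97M-V/def2-TZVP is the value at M06-2X/def2-TZVP less 0.8 kcal/mol, give or take 0.6 kcal/mol (how far that span reaches from its median); it is the shift's spread that the margin measures: how near either level comes to the true value is another matter; the margin, 0.6 kcal/mol, is more than half of the median's 0.8 kcal/mol: the rule tells which way the reaction energy shifts rather than by how much. On this step: -45.2 kcal/mol less 0.8 kcal/mol gives -46.0 kcal/mol; at ωB97M-V/def2-TZVP the calculation gives -45.5 kcal/mol; the two values lie 0.5 kcal/mol apart, inside the margin; if the 0.8 kcal/mol is left out, the gap comes to 0.3 kcal/mol, which is less: this step fares better without the rule.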